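Which bonds change when this bicyclic compound gives off dinitrogen, and what remains?

Let us start from the drawing, `CN(C)[C@@H]1[C@@H](C#N)[C@:6]2(C)[N:3]=[N:8][C@H:7]1[N:4]=[N:1]2>>CN(C)[C@@H]1[C@@H](C#N)[C:6](C)=[N:3][N:8]=[CH:7]1.[N:4]#[N:1]`, where C6 carries a methyl group and C7 a hydrogen. The ring carbon bonded to C6 bears a cyano group, the ring carbon bonded to C7 bears a dimethylamino group, and those two carbons are bonded to each other.

The step drawn here, read from left to right, is a retro-Diels-Alder loss of dinitrogen from the bicyclic adduct of an azine and an alkene.

The reactant is a bicycle with C6 and C7 as its bridgeheads. Three two-atom bridges span them: the double-bonded pair N3 and N8, the double-bonded pair N1 and N4, and the two substituted carbons. The product side holds two separate molecules. One is dinitrogen, made of N1 and N4. The other is a six-membered ring of C6, N3, N8, C7 and the two substituted carbons. The bonds C6-N1 and N4-C7 break, and no new bond joins atoms that were apart. C6-N3 and C7-N8 each rise to a double bond. N8-N3 drops to a single bond. N1-N4 rises to the triple bond of dinitrogen.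

One set of geometries, optimised at B3LYP-D3(BJ)/def2-SVP, serves both levels; the energies are electronic, in the gas phase; reaction energies are differences between the separate, relaxed molecules of the two sides. For this step the calculation gives a reaction energy of -31.3 kcal/mol at B3LYP-D3(BJ)/def2-SVP and of -35.5 kcal/mol at ωB97M-V/def2-TZVP; the shift is -4.2 kcal/mol. Within the class, over 538 counted steps, the shift has a median of -3.1 kcal/mol, eight of ten from -3.6 kcal/mol to -2.4 kcal/mol; this step is among those counted and lies under that span. As to a further step of the class, its reaction energy at B3LYP-D3(BJ)/def2-SVP less 3.1 kcal/mol stands for the one at ωB97M-V/def2-TZVP, allowing 0.7 kcal/mol, as far as that span reaches from the median; that margin is on the change of level alone. Applied to this step, the rule turns -31.3 kcal/mol into -34.4 kcal/mol (less 3.1 kcal/mol), where ωB97M-V/def2-TZVP gives -35.5 kcal/mol; the two values lie 1.1 kcal/mol apart, outside the margin.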